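`COC[C:7](=[O:1])/[CH:8]=[C:2](/C)[O:4][SiH3:6]`

Of O1-Si6 and O4-Si6, which forms and which breaks in `COC[C:7](=[O:1])/[CH:8]=[C:2](/C)[O:4][SiH3:6]>>COC/[C:7]([O:1][SiH3:6])=[CH:8]/[C:2](C)=[O:4]`?

The step drawn here, read from left to right, is a 1,5-shift of a silyl group between the two oxygens of a silyl enol ether of a 1,3-dicarbonyl compound.

Let us start with the molecule on the left, a silyl enol ether. O4 carries the silyl group, whose silicon, Si6, bears three hydrogens. O4 stands on C2, which also bears a methyl group and is double-bonded to C8. C8 carries one hydrogen and is joined by a single bond to C7, a ketone carbon whose oxygen is O1. The remaining substituent on C7 is a methoxymethyl group.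

Now to your question: O1-Si6 is the bond that forms, and O4-Si6 is the bond that breaks. Si6 passes from O4 to O1. Along the chain of atoms between them, O1-C7 drops to a single bond, C7-C8 rises to a double bond, C8-C2 drops to a single bond, and C2-O4 rises to a double bond. The molecule on the right is a silyl enol ether with its silyl group on O1, and its ketone carbon is C2.

Nothing was optimised in a solvent model: the gas-phase geometries are kept, and the energy in such a model is computed on them as they are; every barrier is taken from the reactant at its lowest located minimum; every barrier here is an electronic energy at B3LYP-D3(BJ)/def2-SVP. From a conductor-like polarizable continuum model of acetonitrile to the SMD (solvation model based on density) continuum model of acetonitrile this step's barrier goes from 3.4 kcal/mol to 3.1 kcal/mol; that makes a shift of -0.3 kcal/mol. Taking the 171 counted steps of the class together, the same change of model shifts the barrier by -0.2 kcal/mol in the median, and by -0.3 kcal/mol to -0.2 kcal/mol in eight of ten; this step belongs to those counted and lies at the lower edge of that span. Should a further step of the class come up, its barrier in the conductor-like model of acetonitrile less 0.2 kcal/mol stands for the one in the SMD model of acetonitrile, plus or minus 0.1 kcal/mol, the farthest that the span runs from its median; what the margin covers is the shift's spread among the counted steps, not a model's error. For the step at hand, 3.4 kcal/mol less 0.2 kcal/mol gives 3.2 kcal/mol, and the calculation in the SMD model of acetonitrile has 3.1 kcal/mol, a distance of 0.1 kcal/mol, inside the margin; the barrier in the conductor-like model of acetonitrile, left as it is, lies 0.3 kcal/mol from the value computed in the SMD model of acetonitrile.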